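You start from the same two molecules on every path: the diene `Br[C:4]([CH:2]=[CH2:1])=[CH2:8]` and the dienophile `COC[CH:6]=[S:3]`. What differs between the paths? Look at the diene. Its two ends are C1 and C8, and the bromine stands on the inner carbon C4. The dienophile can meet those ends in two ways. Here is the one way: `Br[C:4]([CH:2]=[CH2:1])=[CH2:8].COC[CH:6]=[S:3]>>COC[C@@H:6]1[CH2:8][C:4](Br)=[CH:2][CH2:1][S:3]1`. C8-C6 forms and C1-S3 forms, and S3 ends up three bonds from C4 around the new ring. Here is the other way: `Br[C:4]([CH:2]=[CH2:1])=[CH2:8].COC[CH:6]=[S:3]>>COC[C@H:6]1[CH2:1][CH:2]=[C:4](Br)[CH2:8][S:3]1`. Now C1-C6 forms and C8-S3 forms, and S3 ends up two bonds from C4. Both ways close a ring of six atoms. In both, C6-S3, C1-C2 and C4-C8 drop to single bonds and C4-C2 rises to a double bond.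

Each orientation also comes in two shapes, endo and exo, with the methoxymethyl group as the reference. You therefore have four named paths and the same bonds within each orientation. Which orientation and which shape come with the lowest barrier? And do the two new bonds advance evenly?

Go to the transition states, and take a measure of progress along with the distances: bond orders are Wiberg bond orders in the IAO basis, at B3LYP-D3(BJ)/def2-SVP. Begin with sulfur opposite C4, in the exo shape. The optimised structure has C8-C6 at 2.30 Å and C1-S3 at 2.59 Å at the transition state of the exo sulfur opposite inner substituent path. How far have these bonds come? C8-C6 stands at 31% of its change in bond order, and C1-S3 stands at 28% of its change in bond order.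

And the endo shape of that orientation? You find C8-C6 at 2.27 Å and C1-S3 at 2.64 Å at the transition state of the endo sulfur opposite inner substituent path. Here C8-C6 stands at 31% of its change in bond order, and C1-S3 stands at 25% of its change in bond order.

Now bring sulfur near C4, exo shape again. The calculation has C1-C6 at 2.33 Å and C8-S3 at 2.51 Å at the transition state of the exo sulfur near inner substituent path. In this structure C1-C6 stands at 30% of its change in bond order, and C8-S3 stands at 32% of its change in bond order.

Last comes the endo shape of this orientation, with C1-C6 at 2.27 Å and C8-S3 at 2.61 Å at the transition state of the endo sulfur near inner substituent path. Its progress? C1-C6 stands at 30% of its change in bond order, and C8-S3 stands at 27% of its change in bond order.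

How high are these four saddle points? Fix the convention: unless something else is named, an energy here is an electronic energy at ωB97M-V/def2-TZVP on geometries from B3LYP-D3(BJ)/def2-SVP in the gas phase and a barrier is counted from the separated molecules. Now set them side by side: in rising order of the barrier in electronic energy above the separated molecules at ωB97M-V/def2-TZVP//B3LYP-D3(BJ)/def2-SVP in the gas phase: the endo sulfur opposite inner substituent path, 5.6 kcal/mol; the endo sulfur near inner substituent path, 7.0 kcal/mol; the exo sulfur opposite inner substituent path, 8.7 kcal/mol; the exo sulfur near inner substituent path, 9.8 kcal/mol.

What is the verdict on the two endo paths? The endo sulfur opposite inner substituent path is favoured over the endo sulfur near inner substituent path, of the paths computed. And the size of that gap? The barrier in electronic energy above the separated molecules at ωB97M-V/def2-TZVP//B3LYP-D3(BJ)/def2-SVP in the gas phase of the endo sulfur near inner substituent path lies 1.4 kcal/mol above that of the endo sulfur opposite inner substituent path.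

Now compare the two shapes, with sulfur opposite C4: the barrier in electronic energy above the separated molecules at ωB97M-V/def2-TZVP//B3LYP-D3(BJ)/def2-SVP in the gas phase of the endo sulfur opposite inner substituent path lies 3.1 kcal/mol below that of the exo sulfur opposite inner substituent path. Over the whole set you have a range of 4.2 kcal/mol between the lowest and the highest value of the barrier in electronic energy above the separated molecules at ωB97M-V/def2-TZVP//B3LYP-D3(BJ)/def2-SVP in the gas phase in the series.

What sets the transition states apart? Ask about balance. C8-C6 and C1-S3 are about equally far along at the transition state of the exo sulfur opposite inner substituent path. Then C8-S3 and C1-C6 are about equally far along at the transition state of the exo sulfur near inner substituent path. And at the transition state of the endo sulfur near inner substituent path, C1-C6 and C8-S3 are about equally far along.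

Where do they stand along the path? The transition state is early in all four paths.

And the products, the two ring orientations in their two shapes? In rising order of the reaction energy in electronic energy between the separate, relaxed molecules of the two sides at ωB97M-V/def2-TZVP//B3LYP-D3(BJ)/def2-SVP in the gas phase: the endo sulfur near inner substituent path, -47.3 kcal/mol, and the exo sulfur near inner substituent path, -47.3 kcal/mol, and the endo sulfur opposite inner substituent path, -47.2 kcal/mol, and the exo sulfur opposite inner substituent path, -47.2 kcal/mol, about the same.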